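`CC(C)(c1cccc(Cl)c1)[C:5]#[CH:6].C[S:7][OH:4]>>CC(C)(c1cccc(Cl)c1)[C:5](=[CH2:6])[S@@:7](C)=[O:4]`

`CC(C)(C(=O)C(F)(F)F)[C:5]#[CH:6].C[S:7][OH:4]>>CC(C)(C(=O)C(F)(F)F)[C:5](=[CH2:6])[S@:7](C)=[O:4]`

The two reactions shown share their class: either one, taken from left to right as drawn, is a syn addition of a sulfenic acid to an alkyne over five centres, giving the vinyl sulfoxide.

One group separates the two reactions: the 3-chlorophenyl member bears a benzene ring with chlorine at its third position, and the trifluoroacetyl member bears a ketone carbonyl carrying a trifluoromethyl group. On the left-hand side of each reaction stand two molecules. One is a terminal alkyne, with C5 triply bonded to C6. The other is the sulfenic acid, in which S7 carries a methyl group and O4, and O4 carries H4. On the right-hand side stands one molecule, the vinyl sulfoxide. The bond changes are alike in both members. The right-hand side has two bonds that the left-hand side lacks: C6-H4 and C5-S7. The O4-H4 bond is gone. The C6-C5 triple bond of the left-hand side is a double bond on the right-hand side, where C6 is a methylene end and C5 bears S7. The sulfur-oxygen bond, drawn single on the left, is drawn double on the right. The changed group stands on none of these atoms. It is bonded to a carbon that also carries two methyl groups, and that carbon is bonded to C5. One carbon atom thus lies between the group and C5 on both sides.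

Lower means more negative or less positive, and a lower member is named only where the two differ by more than 1.0 kcal/mol; both reaction energies are defined alike: the difference between the separate, relaxed molecules of the two sides, with the left-hand side subtracted; structures are not part of the comparison: reactants and products are those optimised at B3LYP-D3(BJ)/def2-SVP for both levels; only the level changes; the reaction energies stay electronic and in the gas phase. Taken at B3LYP-D3(BJ)/def2-SVP, the reaction energy is -27.6 kcal/mol in the 3-chlorophenyl member's case and -30.8 kcal/mol in the trifluoroacetyl member's; the trifluoroacetyl member's reaction energy is the lower of the two, by 3.2 kcal/mol. At ωB97M-V/def2-TZVP, -30.9 kcal/mol is computed as the reaction energy of the 3-chlorophenyl member, -31.8 kcal/mol as that of the trifluoroacetyl member, 0.9 kcal/mol from each other: no lower member is named. Subtracting the 3-chlorophenyl member's reaction energy from the trifluoroacetyl member's gives the energy of a formal exchange: the trifluoroacetyl member's reaction forwards, the 3-chlorophenyl member's backwards. The 3-chlorophenyl member's reaction energy shifts by -3.3 kcal/mol between B3LYP-D3(BJ)/def2-SVP and ωB97M-V/def2-TZVP; the trifluoroacetyl member's shifts by -1.0 kcal/mol; the difference between the two changes by 2.3 kcal/mol, from -3.2 kcal/mol to -0.9 kcal/mol. For this class the count runs over 217 pairs, which draw on 172 reactions: a reaction energy shifts by 4.4 kcal/mol in the median, a difference by 0.5 kcal/mol (sizes only); eight in ten differences change by 1.2 kcal/mol at most; ranking is possible at B3LYP-D3(BJ)/def2-SVP for 144 pairs: at ωB97M-V/def2-TZVP the ranking comes out the same in 124, opposite in none, too close to call in 20; that count includes this pair. If the pair is a new one of this class, the difference at ωB97M-V/def2-TZVP can be put equal to the one at B3LYP-D3(BJ)/def2-SVP, a rule that is off by 1.2 kcal/mol or less eight times out of ten; in 124 of the 144 ranked pairs the lower member stays the same; for a single reaction energy the median shift is 4.4 kcal/mol, two times the difference's 0.5 kcal/mol or more; whether either level is right in itself, these counts do not say. This pair: a change of 2.3 kcal/mol in the difference, outside the 1.2 kcal/mol that covers eight pairs in ten; and a ranking is possible at B3LYP-D3(BJ)/def2-SVP (the trifluoroacetyl member lower) but not at ωB97M-V/def2-TZVP.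

How often such an estimate holds was counted on some computed cases of the class; for further cases it may hold less often.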